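What does this step do to the ring, bond by bond, and what comes out of it?

Begin with the groups at the reacting atoms, as the drawing has them: `Clc1cccc([C@H:5]2[CH:7]=[CH:1][CH2:9][N:3]=[N:8]2)c1>>Clc1cccc(/[CH:5]=[CH:7]/[CH:1]=[CH2:9])c1.[N:3]#[N:8]`. C5 bears one hydrogen and a meta-chlorophenyl ring, and it is a stereocentre; its other two neighbours are the ring nitrogen N8 and the alkene carbon C7. C9 is a methylene group between N3 and the alkene carbon C1.

The step drawn here, read from left to right, is a retro-Diels-Alder loss of dinitrogen from a 3,6-dihydropyridazine to a diene.

The left side is a single molecule, a six-membered ring of four carbons and two nitrogens, with C7-C1 and N3-N8 drawn as double bonds. The right side holds two molecules. One is dinitrogen, built from N3 and N8, where N3-N8 rises to a triple bond. The other is an open chain of C5, C7, C1 and C9, with the chlorophenyl ring on C5 and a terminal methylene at C9. C5-N8 breaks, and C9-N3 breaks. C5-C7 rises to a double bond, and C1-C9 rises to a double bond, while C7-C1 drops to a single bond. C5 is now an alkene carbon and no longer a stereocentre, and the C5-C7 double bond is drawn trans, with the chlorophenyl ring opposite C1.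

By reaction energy is meant the difference between the separate, relaxed molecules of the two sides; the geometries come from B3LYP-D3(BJ)/def2-SVP and stay the same at both levels; the energies are electronic, in the gas phase. At M06-2X/def2-TZVP this step's reaction energy is -42.6 kcal/mol; at ωB97M-V/def2-TZVP it is -40.8 kcal/mol: the reaction energy shifts by +1.8 kcal/mol. In this class, with 345 steps counted, the median shift is +1.1 kcal/mol and eight of ten fall between +0.6 kcal/mol and +1.8 kcal/mol; this step, one of those counted, lies at the upper end of that span. As to a further step of the class, its reaction energy at M06-2X/def2-TZVP plus 1.1 kcal/mol stands for the one at ωB97M-V/def2-TZVP, allowing 0.7 kcal/mol, as far as that span reaches from the median; the margin is on the shift between the two levels alone, not on how accurate either level is. Applied to this step, the rule turns -42.6 kcal/mol into -41.5 kcal/mol (plus 1.1 kcal/mol), where ωB97M-V/def2-TZVP gives -40.8 kcal/mol; the two values lie 0.7 kcal/mol apart, inside the margin.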